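In `[H]/N=[CH:2]\[CH3:7].C[C:3](C)=[CH2:9]>>N=[C:2]=[CH2:7].C[CH:3](C)[CH3:9]`, the bonds to be made are C3-H2 and C9-H7, and the bonds to be broken are C2-H2 and C7-H7. Steps of two public data sets, computed anew, with the same pattern of forming, breaking and order-changing bonds between the same elements make up its class.

The molecule on the left is ethanimine, with C2 as its imine carbon and C7 as its methyl carbon. C2 is joined to the nitrogen by a double bond and to C7 by a single bond, and it bears H2. C7 bears H7 and two further hydrogens. The nitrogen bears one hydrogen of its own. As drawn, that hydrogen and the carbon-nitrogen double bond stand on both sides of the reaction. The second molecule is isobutene. Its C3 bears two methyl groups and is joined to C9 by a double bond, and C9 is a methylene end with two hydrogens. No atom carries a formal charge on either side, and no ring is drawn in any of the four molecules.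

Both transferred hydrogens pass from the imine to the alkene: H2 from C2 to C3, and H7 from C7 to C9. C7-C2 rises to a double bond, and C3-C9 drops to a single bond. No carbon-carbon bond forms or breaks, so each carbon skeleton stays as drawn. At the saddle point, the reacting atoms C2, H2, C3, C9, H7 and C7 form a ring of six atoms.

New in the products are the ketenimine, whose C2 bears two double bonds, one to the nitrogen and one to C7, and isobutane, whose C3 now bears the former H2 and whose C9 now bears the former H7.

Both barriers are electronic energies in the gas phase, counted from the separated molecules, on geometries from B3LYP-D3(BJ)/def2-SVP. At M06-2X/def2-TZVP this step's barrier is 63.5 kcal/mol, at ωB97M-V/def2-TZVP 63.8 kcal/mol: a move by +0.3 kcal/mol. Eight of ten of the 71 steps of its class computed alike show a move between -0.2 kcal/mol and +1.1 kcal/mol, with a median of +0.4 kcal/mol: this step lies inside that span. A small median move, +0.4 kcal/mol: what counts on a next step of this class computed alike is the allowance, 0.7 kcal/mol around the barrier at M06-2X/def2-TZVP with the median added: it held in eight of ten or more of these steps. For this step the sum is 63.9 kcal/mol and the barrier at ωB97M-V/def2-TZVP 63.8 kcal/mol: 0.1 kcal/mol apart, within the allowance; with nothing added the two barriers lie 0.3 kcal/mol apart; this step is one of the 71 steps counted.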